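The bonds to be made and broken are read off the labelled reaction `C[S@:1](=[O:6])[CH2:7][CH2:8]CCl>>C[S:1][OH:6].ClC[CH:8]=[CH2:7]`. The step drawn here, read from left to right, is a sulfoxide syn elimination. The reactant `C[S@:1](=[O:6])[CH2:7][CH2:8]CCl` is a sulfoxide in which S1, a stereocentre as drawn, carries a methyl group, O6 and the methylene carbon C7. C7 is bonded to C8, a methylene carbon that holds H8 and a chloromethyl group. H8 passes from C8 to O6: the H8-O6 bond forms and the C8-H8 bond breaks. The S1-C7 bond breaks in the same step, S1-O6 drops to a single bond, and C8-C7 rises to a double bond. One product is methanesulfenic acid `C[S:1][OH:6]`, in which S1 bears the methyl group and O6, and O6 bears the former H8. The other is allyl chloride `[CH2:7]=[CH:8]CCl`, with C7 as its terminal methylene carbon and the chloromethyl group on C8. The barriers told here are electronic energies, all at B3LYP-D3(BJ)/def2-SVP; barriers are heights above the reactant at its lowest located minimum; a solvent model enters by single points alone, on the geometries optimised in the gas phase. This step's barrier is 26.4 kcal/mol in a conductor-like polarizable continuum model of acetonitrile and 25.5 kcal/mol in the SMD (solvation model based on density) continuum model of acetonitrile: a change of -0.9 kcal/mol. In the class as counted, 96 steps, the same change of model shifts the barrier by -0.8 kcal/mol in the median, and by -1.0 kcal/mol to -0.4 kcal/mol in eight of ten; this step belongs to those counted and lies within that span. Should a further step of the class come up, take 0.8 kcal/mol off the value in the conductor-like model of acetonitrile, and the result estimates that step's barrier in the SMD model of acetonitrile, plus or minus 0.4 kcal/mol (so far does the span reach from its median); that margin is on the change of model alone. On the present step 26.4 kcal/mol less 0.8 kcal/mol comes out at 25.6 kcal/mol, while the SMD model of acetonitrile gives 25.5 kcal/mol; the gap, 0.1 kcal/mol, lies inside the margin; had nothing been taken off, 0.9 kcal/mol would lie between the two. On the same geometries the more reliable ωB97M-V/def2-TZVP puts this step's gas-phase barrier 11.4 kcal/mol higher than B3LYP-D3(BJ)/def2-SVP does.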